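On the reactant side stand two molecules, a carboxylic acid with a methyl group on its carbonyl carbon and an alkyne with a hydroxyl group on each triple-bonded carbon: `C[C:1](O)=[O:3].O[C:9]#[C:2]O>>C[C:1]1(O)[O:3][C:2](O)=[C:9]1O`. As for the names, partner A is `C[C:1](=[O:3])O`, which bears C1 and O3, and partner B is `O[C:9]#[C:2]O`, which bears C2 and C9. The product as drawn is a ring of four atoms, closed by two new bonds: C1-C9 forms and O3-C2 forms.

For the starting point of the path, at the reactant end of the path the two partners lie side by side in one complex.

In e, and in the order reactant end of the path, transition state, product end, the labelled atoms bear these IAO charges, at B3LYP-D3(BJ)/def2-SVP: C1 0.55, 0.48, 0.40; O3 -0.45, -0.70, -0.44; C2 0.05, 0.28, 0.37; C9 0.00, 0.10, -0.04.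

O3 is the carbonyl oxygen of partner A, and C9 is the alkyne carbon that becomes bonded to the carbonyl carbon. In the calculation, O3 is more negative at the transition state than at either end of the path: by 0.25 e than at the reactant end, by 0.26 e than at the product end; C9 is more positive at the transition state than at either end of the path: by 0.10 e than at the reactant end, by 0.14 e than at the product end.

C2 is the other alkyne carbon, the one that ends up bonded to the ring oxygen while keeping its own hydroxyl group. Among the ring atoms, the largest shift toward positive charge among the labelled atoms on the way to the transition state is C2's: 0.23 e.

Seen over the whole alkyne with its two hydroxyl groups, partner B as a whole bears a net charge of +0.43 e at the transition state: it has given up that much negative charge to the other partner.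

Again reactant end, transition state, product end of the path: the Wiberg orders (IAO basis, at B3LYP-D3(BJ)/def2-SVP) of the bonds that change: C1-C9 0.00, 0.65, 0.93; O3-C2 0.00, 0.13, 1.03; C1-O3 1.71, 1.27, 0.77; C2-C9 2.58, 1.84, 1.58.

C1-C9 is the carbon-carbon bond of the new ring and O3-C2 its new carbon-oxygen bond. By the computed orders, at the transition state C1-C9, which forms, has gone through 69% of its change in bond order, the most among the bonds that form or break, and O3-C2, which forms, through 13%, the least.

Reactant end of the path, transition state, product end: in that order, the sum of the Wiberg orders of the changing bonds that end at one atom: O3 (O3-C2 and C1-O3): 1.71, 1.40, 1.80, the transition state's the lowest of the three; C9 (C1-C9 and C2-C9): 2.58, 2.49, 2.51, all three within 0.10 of each other; C2 (O3-C2 and C2-C9): 2.58, 1.97, 2.61, the transition state's the lowest of the three.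

Lowest at the transition state, by 0.10 or more against both ends, in 95, neither lowest nor highest by that much in 5, highest in 0: that is how the sum of the orders of an atom's changing bonds stands in every 100 labelled atoms, in the steps computed for this set as this one was, that have two or more such bonds and are more negative at the transition state than at either end of the path; O3 is among the 95 with the lowest sum at the transition state.

Closing the ring of four reacting atoms through C1, O3, C2 and C9 costs a 39.0 kcal/mol barrier in electronic energy above the separated molecules at ωB97M-V/def2-TZVP//B3LYP-D3(BJ)/def2-SVP in the gas phase.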